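Which bonds change in each of two computed reactions, and what does the calculation give for each?

The first reaction is drawn as `C=N/[C:5](=[N:10]/[H])[CH:4](C)[CH:3]=[O:11]>>C=N[C:5]#[N:10].C/[CH:4]=[CH:3]\[OH:11]`, and the second reaction as `C[CH:2]1[NH:1][C:7](=O)[NH:9]1>>[H]/[N:1]=[CH:2]/C.O=[C:7]=[NH:9]`.

Start with the first reaction, read from left to right. What goes in is an open-chain aldehyde. Its carbonyl carbon is C3, doubly bonded to O11 and bearing one hydrogen. Next to it stands C4, a carbon with one hydrogen and a methyl group. C4 also carries C5, and C5 is an imine carbon: it is doubly bonded to N10, which bears H10, and singly bonded to a second nitrogen, which is itself doubly bonded to a methylene end. What comes out is a cyano compound and an enol. In the cyano compound the methylene end and its nitrogen are still in place, joined to C5, and C5 and N10 now make up the cyano group. In the enol, C4 and C3 are doubly bonded, the methyl group sits on C4, and C3 bears the hydroxyl group made of O11 and the former H10.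

Two bonds break: H10-N10 and C4-C5. One bond forms: O11-H10. Three further bonds change their order. C5-N10 goes from the double bond of the imine to the triple bond of the cyano group. C3-C4 rises to a double bond. C3-O11 drops to a single bond. Of all the hydrogens in the drawing, H10 alone moves: it passes from N10 to O11, the carbonyl oxygen at the other end of the chain. The atoms H10, N10, C5, C4, C3 and O11 are the reacting atoms, and at the transition state they form a ring of six atoms.

All barriers here stand at ωB97M-V/def2-TZVP on geometries from B3LYP-D3(BJ)/def2-SVP in the gas phase; each barrier is counted from the minimum at the reactant end of the path. Temperature 298.15 K; zero-point and thermal terms from a frequency calculation at B3LYP-D3(BJ)/def2-SVP. The first reaction's barrier in kcal/mol: electronic energy 46.5; with zero-point energy 42.0; enthalpy 41.9; free energy (harmonic, 1 atm) 42.6; free energy (low modes after Grimme, 1 M) 42.2.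

The second reaction begins from a ring. What goes in is a four-membered ring of C2, N1, C7 and N9. C7 is a carbonyl carbon set between the two ring nitrogens, N1 and N9, and each of these nitrogens bears one hydrogen. C2 lies between the same two nitrogens on the other side of the ring, and it carries one hydrogen and a methyl group. What comes out is an imine, with N1 doubly bonded to C2, and a chain of three heavy atoms in which C7 is doubly bonded to both N9 and its oxygen.

Two bonds break: C2-N9 and N1-C7. They lie on opposite sides of the ring. The two remaining ring bonds change their order. C2-N1 rises to a double bond. N9-C7 rises to a double bond. The four ring atoms are the reacting atoms, and at the transition state they form a ring of four atoms. Each hydrogen ends on the atom that bore it at the start, with those on N1 and N9 staying where they are drawn, and those on C2 and the methyl group as well.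

For the second reaction, in kcal/mol: 44.7 in electronic energy, 42.8 with zero-point energy, 42.9 as an enthalpy, 42.4 as a free energy (harmonic, 1 atm), 42.5 as a free energy (low modes after Grimme, 1 M). From 1 atm to 1 M neither free-energy barrier moves: in each reaction one species becomes one saddle point. What is left of the last step once the standard state is set aside, -0.4 in the first reaction and +0.1 kcal/mol in the second, is the low modes' treatment after Grimme.

Back to the drawings: the first reaction starts from an open chain and the second reaction from a ring. In the first reaction the bonds that break are one carbon-carbon bond and one nitrogen-hydrogen bond; in the second reaction both are carbon-nitrogen bonds. Both drawings hold a carbonyl group. Its oxygen is among the reacting atoms of the first reaction, where it ends in a hydroxyl group, and it stands outside them in the second reaction, where it stays doubly bonded to its carbon. Both drawings also hold a methyl group on a carbon that bears one hydrogen.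

For the open-chain aldehyde and the four-membered ring side by side, in the first reaction a hydrogen is among the atoms whose bonds form or break, in the second reaction none is; both start from one molecule and end as more than one; the two are paired because their electronic barriers lie within 5.0 kcal/mol, their heavy atoms within three, they share no molecule and are not of one class. In electronic energy the first reaction's barrier is the higher by 1.8 kcal/mol; in free energy (low modes after Grimme, 1 M) the two lie within 1.0 kcal/mol of each other: the gap has closed to within that mark. Zero-point energy gives -2.6, the step to enthalpy -0.2, the step to free energy +1.2 and the last step -0.5 kcal/mol to the first reaction's barrier less the second's: in sum -2.1 kcal/mol, from +1.8 kcal/mol in electronic energy to -0.3 kcal/mol in free energy (low modes after Grimme, 1 M); a plus raises the first reaction's barrier against the second's. Of the four steps zero-point energy moves the gap most; in 81 of every 100 pairs of this kind (a hydrogen at the changing bonds in one reaction alone; both from one molecule to more than one) chosen as this one is, computed alike, in which one step leads at all, the same step leads; the parts of zero-point energy and of the step to free energy have opposite signs. Zero-point energy shifts the first reaction's barrier by -4.5 and the second reaction's by -1.9 kcal/mol; the lower of the two steps is the first reaction's.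

In the aldehyde, H10-N10 breaks at the imine end of the chain, where N10 is doubly bonded to C5.

The drawings show eight bonds to hydrogen at the start of the first reaction and six at the start of the second. Above 2,500 cm-1 the first reaction has eight modes in the reactant and seven at the saddle point, the second six and six; in both the first count equals the number of bonds to hydrogen atoms; the first reaction has one such mode fewer at its saddle point and one bond to hydrogen that breaks, H10-N10; the second reaction has none fewer and none that breaks. Of the two zero-point steps the modes above 2,500 cm-1 give -4.6 in the first reaction and -0.1 kcal/mol in the second, the lower in the first reaction; all other modes together give +0.1 in the first and -1.8 kcal/mol in the second. In this pair, as in 82 of 100 of its kind, the lower zero-point step is that of the reaction with a hydrogen among the atoms whose bonds form or break; here every pair of the kind is counted, whichever step leads, and only the two zero-point steps are compared. The modes above 2,500 cm-1 are the stretches of the bonds to hydrogen; in the first reaction the hydrogen whose bond breaks has no such stretch at the saddle point, and that stretch's zero-point energy comes off the barrier; all other modes together close again 1.9 kcal/mol of the gap of 4.5 kcal/mol that the modes above 2,500 cm-1 put between the two zero-point steps.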